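In `[H]/[N:3]=[C:7](/[CH:2]=[CH:6]\[NH2:9])[CH:10](C)O>>C[CH2:10]O.[H]/[N:9]=[CH:6]/[CH:2]=[C:7]=[NH:3]`, C10-H9 forms. N9-H9 breaks, and C10-C7 breaks in the same step. The steps of one class all share one pattern of changing bonds between the same elements; in this step a carbon-hydrogen bond forms, a carbon-carbon bond breaks, a hydrogen-nitrogen bond breaks, a carbon-carbon single bond becomes a double bond, a carbon-nitrogen single bond becomes a double bond and a carbon-carbon double bond becomes a single bond; the members are steps that start from one molecule, taken from a public data set and computed anew. Membership goes by the changing bonds and by which of them share an atom, not by what else the molecule bears; the largest member has 9 non-hydrogen atoms. The reactant is one open-chain molecule with eight non-hydrogen atoms. C7 bears the imine nitrogen N3, which carries one hydrogen, and it is bonded to C2 and to C10. C2 is double-bonded to C6, and C6 bears the amino nitrogen N9, whose two hydrogens include H9. C10 bears a hydroxyl group, a methyl group and one hydrogen. At the saddle point six of the seven named atoms form a ring, and the other labelled atom lies outside it. The step yields two molecules. One is ethanol, whose C10 now bears the former H9 in the place of C7. In the other, N9-C6 rises to a double bond, C2-C6 drops to a single bond and C7-C2 rises to a double bond. N9 now bears one hydrogen as an imine nitrogen, and C7 stands between two double bonds, to C2 and to N3, as the middle carbon of a ketenimine. The geometries come from B3LYP-D3(BJ)/def2-SVP; the barriers, electronic energies in the gas phase, count from the minimum at the reactant end of the path. +0.3 kcal/mol: by so much this step's barrier moves from B3LYP/def2-SVP, 67.1 kcal/mol, to B3LYP-D3(BJ)/def2-SVP, 67.4 kcal/mol. For that change the class's median is -0.5 kcal/mol over 30 steps computed alike; eight of ten lie between -1.4 kcal/mol and 0.0 kcal/mol; this step lies over the upper end of that span. In the median the class hardly moves, by -0.5 kcal/mol: what matters is the allowance; take the barrier at B3LYP/def2-SVP of a next step computed alike and add the median of its class; the barrier at B3LYP-D3(BJ)/def2-SVP should lie within 0.9 kcal/mol of that: in the class itself that held for eight of ten or more of the steps. If nothing is added, this step's barrier at B3LYP/def2-SVP is 0.3 kcal/mol off the one at B3LYP-D3(BJ)/def2-SVP; with the median added the sum reads 66.6 kcal/mol and misses by 0.8 kcal/mol: within the allowance; on this step the median added makes the miss larger, not smaller; the allowance is the longer of the span's two sides from the median, so a step beyond the end nearer the median can still lie within the allowance. This step belongs to the 30 steps counted.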